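Look at the reaction as drawn: `c1c(/[CH:1]=[CH:6]/C(=O)c2sc(nc2C)NC)ccs1.[cH:7]1[cH:8][cH:5]o[cH:9]1>>c1c(csc1)[C@H:1]1[C@@H:6]([C@H:9]2O[C@@H:5]1[CH:8]=[CH:7]2)C(=O)c1c(nc(NC)s1)C`. What sits on the reacting atoms? In the substrate, C6 carries a carbonyl group, and that carbonyl is joined to a thiazole ring bearing a methyl group and a methylamino group. C1, the other alkene carbon, carries a thiophene ring. In the furan, C5 and C9 are the two carbons bonded to the ring oxygen, and each carries only hydrogen; C8 and C7 lie between them. In kind, the step is a Diels-Alder reaction.

Which bonds have to change? C1 bonds to C5 and C6 bonds to C9, so C1-C5 and C6-C9 are the two new bonds, and in the product the ring oxygen bridges C5 and C9. C6-C1 becomes single, as do C5-C8 and C7-C9, while C8-C7 turns into a double bond. The neural network potential OrbMol v2 provided energies and geometries. The potential imitates ωB97M-V with def2-TZVPD. A small network trained on related steps at the potential's target DFT level corrected both geometries and energies.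

That leaves you with open questions. How long are the new bonds at the saddle point, and do the two look alike? At the saddle point you find C1-C5 at 2.02 Å and C6-C9 at 2.19 Å at the saddle. How far has each bond changed? GFN2-xTB yielded both the charges and the Wiberg bond orders. The two new bonds show C1-C5 with a bond order of 0.42 in the transition state and C6-C9 with a bond order of 0.33. The alkene bond of the substrate shows C6-C1 with a bond order of 1.37. And the furan ring? Its three carbon-carbon bonds show C5-C8 with a bond order of 1.28, C8-C7 with a bond order of 1.56 and C7-C9 with a bond order of 1.31.

Which partner gives electrons? The furan has given up electron density at the transition state, and the substrate has taken up electron density at the transition state.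

Now to the energy: values are gas-phase electronic energy, counted from the separated molecules. How high is the barrier? The calculation yields a barrier of 18.4 kcal/mol. Where does the step finish? It comes with a -10.9 kcal/mol reaction energy between the separated, relaxed molecules of the two sides. One initial conformer underlies the barrier. The carbonyl group on the alkene lies under the diene (endo), and the other approach is not told here.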